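Which bonds have to be made and broken, by atom label, in `CCC(=O)[N-:4][N+:7](C)=[CH2:6].FC(F)(F)[C:8]#[CH:2]>>CCC(=O)[N:4]1[N:7](C)[CH2:6][C:8](C(F)(F)F)=[CH:2]1`? As drawn, from left to right, this step is a 1,3-dipolar cycloaddition of an azomethine imine to an alkyne.

Two bonds form, C6-C8 and N4-C2, and nothing breaks outright. C6-N7 drops to a single bond, and C8-C2, triple in the alkyne, drops to a double bond. The azomethine imine `[CH2:6]=[N+:7](C)[N-:4]C(=O)CC` is a neutral molecule that carries two formal charges. N7 has the positive one, along with a methyl group and its double bond to the methylene carbon C6. N4, bonded to N7, has the negative one and bears a propanoyl group. In the alkyne `[CH:2]#[C:8]C(F)(F)F`, C8 bears a trifluoromethyl group and C2 bears a hydrogen. In the product `CCC(=O)[N:4]1[CH:2]=[C:8](C(F)(F)F)[CH2:6][N:7]1C`, the atoms N4, N7, C6, C8 and C2 make up a five-membered ring, and neither nitrogen carries a formal charge. C6 stands in that ring as a methylene carbon between N7 and C8.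

The geometries are those optimised in the gas phase, and a solvent model enters by single-point energies on them; every barrier is taken from the separated molecules; the level is B3LYP-D3(BJ)/def2-SVP throughout, and the kind of energy is electronic. This step has a barrier of 3.7 kcal/mol in a conductor-like polarizable continuum model of acetonitrile and one of 2.5 kcal/mol in the SMD (solvation model based on density) continuum model of acetonitrile: a change of -1.2 kcal/mol. Looking at all 207 counted steps of this class, the barrier shifts by a median of -0.7 kcal/mol, in eight of ten steps by -1.3 kcal/mol to -0.3 kcal/mol; this step is one of the counted; it lies within that span. When a further step of the class is taken up, the class's rule gives that step's barrier in the SMD model of acetonitrile as the one in the conductor-like model of acetonitrile less 0.7 kcal/mol, the margin being 0.6 kcal/mol (so far does the span reach from its median); the margin takes up the spread of the shift: how near a continuum model comes to a real solvent is another matter; at 0.6 kcal/mol the margin is over half of the median's 0.7 kcal/mol: the rule says which way the barrier shifts rather than how far. This step's barrier by the rule is 3.7 kcal/mol less 0.7 kcal/mol, which is 3.0 kcal/mol, and the calculation in the SMD model of acetonitrile has 2.5 kcal/mol; the gap, 0.5 kcal/mol, lies inside the margin; without the 0.7 kcal/mol of the rule the gap is 1.2 kcal/mol.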